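Student: How do I get from these drawn structures to the barrier and to the three reacting distances at the saddle point?

Here is the problem as it is set. The reaction is `C=[CH:4][CH:8](/[C:10](C)=[CH:3]\[NH2:9])[NH2:2]>>[H]/[N:9]=[CH:3]/[C:10](C)=[CH:8]\[NH2:2].C=[CH2:4]`. Wanted are the barrier above the reactant and the distances C4-H9, N9-H9 and C8-C4 at the transition state. The energies are electronic energies at B3LYP-D3/TZVP in the gas phase, each side as the set optimised it, each molecule on its own: the energies and the saddle point come from the RGD1 data set, which assigned the saddle point to this reaction with a trained classifier and reports no path followed from it at a DFT level. Ours are the bond orders (Wiberg, IAO basis) and the IAO charges, at B3LYP-D3(BJ)/def2-SVP on the set's geometries.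

Begin with what the drawing shows. In the reactant, H9 sits on N9, and C8 carries the vinyl carbon C4 as well as the amino nitrogen N2. In the products, the former H9 sits on C4, which belongs to ethene, and N9 is an imine nitrogen. So C4-H9 forms, while N9-H9 and C8-C4 break. The reacting atoms H9, N9, C3, C10, C8 and C4 make a ring of six atoms at the transition state. Between the drawn structures C3-N9 rises to a double bond, C3-C10 drops to a single bond, and C10-C8 rises to a double bond.

Now, how high, and how stretched? The forecaster reasoned that C4 both leaves C8 and accepts the hydrogen, so that the vinyl double bond would give no help in breaking a strong carbon-carbon bond. The forecaster thought that the amino group on C8 and the enamine unit would ease this somewhat, but it expected a high barrier all the same. It expected C8-C4 to be strongly stretched, because C4 should develop lone-pair character before taking up the hydrogen. H9 should sit roughly in the middle of its transfer and somewhat nearer to nitrogen than to carbon.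

The calculation gives a barrier of 54.7 kcal/mol above the reactant. On that height, the blind forecast of 75.0 kcal/mol for the barrier came out 20.3 kcal/mol too high. The two sides differ by a reaction energy of 12.8 kcal/mol. For the back reaction there is a reverse barrier above the separate products that comes to 41.9 kcal/mol.

Next the geometry. The optimised saddle point has lengths of 1.37 Å for C4-H9 and 1.32 Å for N9-H9 and 2.12 Å for C8-C4 at the transition state. For the new bond to hydrogen: the forecast of 1.45 Å for C4-H9 came out 0.08 Å too long, which counts as a hit. The forecast of 2.20 Å for C8-C4 came out 0.08 Å too long, which counts as a hit. As to how far the transfer of the hydrogen stands, N9-H9 and C4-H9 are about equally far along at the transition state.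

In short: a barrier of 54.7 kcal/mol above the reactant at B3LYP-D3/TZVP; C4-H9 at 1.37 Å and N9-H9 at 1.32 Å and C8-C4 at 2.12 Å at the transition state.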